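Start with what sits on the reacting atoms of `COC(=O)O[C:6](=[CH2:8])[CH2:5][O:9][C:2](OC)=[CH2:7]`. C2 bears a methoxy group and O9, and a double bond joins it to the methylene end C7. O9 leads on to C5, a methylene group, and C5 is attached to C6. C6 bears the oxygen of the methyl carbonate group, and a double bond joins it to a second methylene end, C8. Both substituents stand on the central atoms of two three-atom units, C7, C2, O9 on one side and C5, C6, C8 on the other. The carbon ends C5, C7 and C8 carry hydrogens alone.

Which bonds must change on the way to `C=C(CCC(=O)OC)OC(=O)OC`? The whole step is `COC(=O)O[C:6](=[CH2:8])[CH2:5][O:9][C:2](OC)=[CH2:7]>>COC(=O)O[C:6]([CH2:8][CH2:7][C:2](OC)=[O:9])=[CH2:5]`. C7-C8 forms and O9-C5 breaks. C2-O9 rises to a double bond and C5-C6 gains double-bond character, while C7-C2 drops to a single bond and C6-C8 drops to a single bond. The product has an ester group at C2 and keeps the carbonate on C6, now with C5 as its methylene end.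

Where, then, is the fork? The bonds are the same on both paths, and both paths end at the same product. At the transition state the reacting atoms C5, O9, C2, C7, C8 and C6 form a ring of six atoms, a chair on one path and a boat on the other.

What should the shape do to the barrier? From the structures one would expect the chair to keep the two three-atom units staggered. The forecaster reasoned that the boat would eclipse the hydrogens at C7 and C8 and bring C6 and C2 close. The forecaster argued that the methoxy and carbonate groups would point outward in both shapes. It reasoned that the methylene ends would offer no substituent to narrow the gap. The forecaster expected that the chair path would have the lower barrier. It guessed a gap typical of an open-chain system of this kind.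

The level is ωB97M-V/def2-TZVP//B3LYP-D3(BJ)/def2-SVP in the gas phase and the energies are given in electronic energy, unless something else is named; a barrier is counted from the reactant at its lowest located minimum. On the order of the two barriers, the blind forecast that the chair path would have the lower barrier holds: the barrier in electronic energy above the reactant at its lowest located minimum at ωB97M-V/def2-TZVP//B3LYP-D3(BJ)/def2-SVP in the gas phase on the chair path, 25.4 kcal/mol, is lower than that on the boat path, 29.3 kcal/mol. The blind forecast of 5.0 kcal/mol for the gap by which the chair path would lie below the other, both barriers taken in electronic energy above the reactant at its lowest located minimum at ωB97M-V/def2-TZVP//B3LYP-D3(BJ)/def2-SVP in the gas phase, came out 1.1 kcal/mol too large, which counts as a hit.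

Where does that leave the fork? The chair path is favoured over the boat path, of the paths computed, and the barrier in electronic energy above the reactant at its lowest located minimum at ωB97M-V/def2-TZVP//B3LYP-D3(BJ)/def2-SVP in the gas phase of the boat path lies 3.9 kcal/mol above that of the chair path.

And the overall energy of the step? The reaction energy in electronic energy between the separate, relaxed molecules of the two sides at ωB97M-V/def2-TZVP//B3LYP-D3(BJ)/def2-SVP in the gas phase on the chair path, -38.3 kcal/mol, and that on the boat path, -38.3 kcal/mol, are about the same.

Next come the bonds at the two saddle points. Charges are IAO charges and bond orders are Wiberg bond orders in the IAO basis, at B3LYP-D3(BJ)/def2-SVP. The transition state is early in both paths, and the two paths are about the same in the mean share of their change in bond order that the two forming and breaking bonds have made, the charge on C7, the charge on O9, the charge on C5 and the charge on C8, all at the transition state.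

Now the two changing bonds within each saddle point, one set beside the other. At the chair transition state, O9-C5 is further along than C7-C8, and at the boat transition state, O9-C5 is further along than C7-C8.

How evenly do the changes run in each shape? The synchronicity at the chair transition state, 0.76, is larger than that at the boat transition state, 0.66.

Last come the two barriers from the method that supplied the geometries. The chair path has a barrier of 21.4 kcal/mol in electronic energy above the reactant at its lowest located minimum at B3LYP-D3(BJ)/def2-SVP in the gas phase on the chair path. The boat path comes to a barrier of 22.4 kcal/mol in electronic energy above the reactant at its lowest located minimum at B3LYP-D3(BJ)/def2-SVP in the gas phase on the boat path.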